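I start with what is drawn. The reactant is `C[Si](C)(C)C[C:6]([S:4][CH2:1][CH:7]=[CH2:3])=[CH2:2]`. S4 is the hinge: on one side it holds the methylene C1 of an allyl group, on the other the alkene carbon C6. C1 is joined to C7, and C7 is doubly bonded to the terminal methylene C3. C6 is doubly bonded to the terminal methylene C2. C6 also carries a methylene that bears the trimethylsilyl group. That group is a neighbour of the reacting atoms and no part of the chain C2, C6, S4, C1, C7, C3.

Now the product, `C[Si](C)(C)C[C:6](=[S:4])[CH2:2][CH2:3][CH:7]=[CH2:1]`. I compare bond by bond. C2-C3 forms. S4-C1 breaks. C6-S4 rises to a double bond. C1-C7 rises to a double bond. C2-C6 drops to a single bond. C7-C3 drops to a single bond. One bond forms, one breaks, four change their order. The silyl-bearing methylene stays on C6 throughout.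

At the saddle point the reacting atoms form a ring of six atoms, and its shape is a boat. That saddle point and the minima on both sides were optimised at B3LYP-D3(BJ)/def2-SVP. Every other level is a single point on those geometries.

I need a convention before any energy: unless something else is named, an energy here is an electronic energy at B3LYP-D3(BJ)/def2-SVP in the gas phase, and a barrier is counted from the reactant at its lowest located minimum.

My questions are these. How high is the barrier at the geometry's own level? What does each of the other levels do to it? What does each level give for the reaction energy?

The starting value is a barrier in electronic energy above the reactant at its lowest located minimum at B3LYP-D3(BJ)/def2-SVP in the gas phase that comes to 23.4 kcal/mol.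

The shifts come next. I keep the basis set and change the functional: going from B3LYP-D3(BJ)/def2-SVP to PBE0-D3(BJ)/def2-SVP//B3LYP-D3(BJ)/def2-SVP, in electronic energy in the gas phase, raises the barrier, counted from the reactant at its lowest located minimum, by 2.2 kcal/mol. Then the next name on my list: going from B3LYP-D3(BJ)/def2-SVP to M06-2X/6-311+G(d,p)//B3LYP-D3(BJ)/def2-SVP, in electronic energy in the gas phase, raises the barrier, counted from the reactant at its lowest located minimum, by 4.7 kcal/mol. Same basis set, another functional: going from B3LYP-D3(BJ)/def2-SVP to ωB97X-D/6-311+G(d,p)//B3LYP-D3(BJ)/def2-SVP, in electronic energy in the gas phase, raises the barrier, counted from the reactant at its lowest located minimum, by 6.5 kcal/mol. Same functional, another basis set: going from B3LYP-D3(BJ)/def2-SVP to ωB97X-D/def2-TZVP//B3LYP-D3(BJ)/def2-SVP, in electronic energy in the gas phase, raises the barrier, counted from the reactant at its lowest located minimum, by 8.0 kcal/mol.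

Now the barriers themselves, in that order of levels. I note a barrier in electronic energy above the reactant at its lowest located minimum at PBE0-D3(BJ)/def2-SVP//B3LYP-D3(BJ)/def2-SVP in the gas phase that comes to 25.6 kcal/mol. After it stands a barrier in electronic energy above the reactant at its lowest located minimum at M06-2X/6-311+G(d,p)//B3LYP-D3(BJ)/def2-SVP in the gas phase that comes to 28.1 kcal/mol. Then I have a barrier in electronic energy above the reactant at its lowest located minimum at ωB97X-D/6-311+G(d,p)//B3LYP-D3(BJ)/def2-SVP in the gas phase that comes to 29.9 kcal/mol. The list closes with a barrier in electronic energy above the reactant at its lowest located minimum at ωB97X-D/def2-TZVP//B3LYP-D3(BJ)/def2-SVP in the gas phase that comes to 31.5 kcal/mol.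

The reaction energies get their own pass. The calculation finds a reaction energy in electronic energy between the separate, relaxed molecules of the two sides at B3LYP-D3(BJ)/def2-SVP in the gas phase that comes to -9.6 kcal/mol. Beside it I write a reaction energy in electronic energy between the separate, relaxed molecules of the two sides at PBE0-D3(BJ)/def2-SVP//B3LYP-D3(BJ)/def2-SVP in the gas phase that comes to -10.5 kcal/mol. Next is a reaction energy in electronic energy between the separate, relaxed molecules of the two sides at M06-2X/6-311+G(d,p)//B3LYP-D3(BJ)/def2-SVP in the gas phase that comes to -8.4 kcal/mol. Then comes a reaction energy in electronic energy between the separate, relaxed molecules of the two sides at ωB97X-D/6-311+G(d,p)//B3LYP-D3(BJ)/def2-SVP in the gas phase that comes to -9.9 kcal/mol. The remaining entry is a reaction energy in electronic energy between the separate, relaxed molecules of the two sides at ωB97X-D/def2-TZVP//B3LYP-D3(BJ)/def2-SVP in the gas phase that comes to -8.0 kcal/mol.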